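The step as drawn is `o1c(C(=O)N(C[CH:5]=[CH2:4])c2c(O)c(C(=O)OCC)c3[nH]c4ccccc4c3[c:6]2)ccc1CC>>c12c(c3c([nH]2)c(c(c2N(C[C@@H:5]([c:6]32)[CH2:4])C(c2ccc(CC)o2)=O)O)C(OCC)=O)cccc1`. On the left, C6 is the radical carbon of an aryl ring within a fused ring system that holds a ring nitrogen. One neighbour of C6 is a ring-fusion carbon; the other carries the amide nitrogen. That nitrogen bears two groups: the carbonyl group of an ethyl-substituted furan, and the allyl group, whose methylene joins it to C5, with C5 double-bonded to the terminal C4. Next along the ring from the nitrogen-bearing carbon come a hydroxyl group and then an ethyl ester group.

In kind, the step is a closure of a five-membered ring by an aryl radical on an allyl group.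

One bond forms: C5-C6 closes the ring. C4-C5 turns into a single bond, and in the product C4 is a methylene carbon with the radical on it.

Three questions are open. How far apart are C5 and C6 at the saddle, and what has happened to the length of the double bond there? How large is the barrier? Where does the step finish in energy?

The computed saddle point shows C5-C6 at 2.27 Å in the transition state and C4-C5 at 1.35 Å in the transition state. Beside these stand C4-C5 at 1.32 Å at the reactant end of the path and C4-C5 at 1.48 Å at the product end of the path. The new bond appears as C5-C6 at 1.52 Å at the path's end.

For the energies that come next, barriers count from the reactant-side minimum, in gas-phase electronic energy. Both energies and geometries are those of OrbMol v2, a neural network potential. For this ring closure the calculation yields a 5.4 kcal/mol barrier. The step as a whole comes out with a reaction energy of -28.5 kcal/mol between the minima at either end. The barrier rests on one initial conformer. The potential aims to copy ωB97M-V with def2-TZVPD.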